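Let us start from what the forecaster has on the board and what is kept away from it. It sees the two drawn molecules, the list of bonds that change, the level and the medium. It sees no energy, no length, no bond order from the calculation.

The structures first. To name the players, partner A is `CO[c:8]1[cH:3][cH:9]o[cH:5]1`, which bears C3, C5, C8 and C9, and partner B is `[CH2:7]=[CH:4]C(=O)NC`, which bears C4 and C7. In the five-membered ring, C5 and C9 are the two carbons next to the ring oxygen, and the methoxy group stands on C8, the neighbour of C5. In the other molecule, C7 is the methylene end and C4 bears the methylamide group. C9-C4 forms and C5-C7 forms. In the product a double bond is drawn between C3 and C8, the bonds C4-C7, C5-C8 and C3-C9 have dropped to single bonds, and the ring oxygen bridges C5 and C9. The reacting atoms make a ring of six atoms at the saddle point, in the endo shape with the amide s-cis.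

Now the reasoning from the structures alone. The forecaster reasoned that the oxygen-containing ring would have to give up its cyclic stabilisation on the way. It thought that this should push the barrier up and keep the driving force small. The forecaster judged the amide to be only a moderate acceptor, and it reasoned that joining two molecules would cost free energy as well. From these points it expected a barrier of middling height for a cycloaddition. The forecaster argued that the methoxy group would feed electron density to C5. It thought the carbonyl group would make C7 the electrophilic end. The pairing of C5 with C7 was expected to give the tighter of the two new contacts at the saddle point, and C9-C4 was expected to stay the wider one. The forecaster inferred from the small driving force that the saddle point should lie near the middle of the path.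

We turn to the optimised saddle point, beginning with geometry. One of the two new contacts comes out as C9-C4 at 2.52 Å at the transition state. The forecast of 2.60 Å for C9-C4 came out 0.08 Å too long, which counts as a hit. Next to it we write C5-C7 at 1.91 Å. For this second contact, the forecast of 2.12 Å for C5-C7 came out 0.21 Å too long.

Before we ask how far the bonding has come, a convention: charges are IAO charges and bond orders are Wiberg bond orders in the IAO basis, at B3LYP-D3(BJ)/def2-SVP. With that settled, C5-C7 has made 56% of its change in bond order at the transition state, and C9-C4 has made 26% of its change in bond order. We also note that on average the two forming bonds stand at 41% of their change in bond order. On the place of the saddle point along the path: the blind forecast that the transition state would be central holds: the transition state is central.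

The electrons move between the molecules too: partner A has given up 0.23 e of charge at the transition state, and partner B has taken up 0.23 e of charge at the transition state.

The height remains. For the energies we fix that energies are given in free energy (harmonic, 1 M) at ωB97M-V/def2-TZVP//B3LYP-D3(BJ)/def2-SVP in the gas phase, unless something else is named, and a barrier is counted from the separated molecules. In terms of the two fragments, the 17.7 kcal/mol of electronic energy to distort partner A, the 12.7 kcal/mol of electronic energy to distort partner B and the electronic interaction energy of -23.2 kcal/mol between them add up to the barrier of 7.2 kcal/mol in electronic energy above the separated molecules at B3LYP-D3(BJ)/def2-SVP in the gas phase. The calculation then arrives at a barrier of 25.4 kcal/mol in free energy (harmonic, 1 M) above the separated molecules at ωB97M-V/def2-TZVP//B3LYP-D3(BJ)/def2-SVP in the gas phase. The blind forecast of 25.0 kcal/mol for the barrier in free energy (harmonic, 1 M) above the separated molecules at ωB97M-V/def2-TZVP//B3LYP-D3(BJ)/def2-SVP in the gas phase came out 0.4 kcal/mol too low, which counts as a hit.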